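Here is the step on the board, and we take our time with it: `C(c1c(nc(C)c(C)n1)C)(=O)O[c:5]1[cH:9][c:2](ccc1OC)/C=C/C(OCC)=O.[CH3:8]>>Cc1c(C)nc(C)c(n1)C(O[C:5]1[C@@H:9]([CH3:8])[C:2](/C=C/C(OCC)=O)C=CC=1OC)=O`. On seeing these structures, the forecaster reasoned that the methyl radical would attack C9, and that C9 would change from planar to tetrahedral.

Let us read the drawing ourselves. The six-membered ring of the substrate has C9 between C2 and C5. C2 carries the side chain with the ethyl ester, and C5 carries an acyloxy group. One bond forms, C9-C8, and nothing breaks. In the drawn product, C2-C9 drops to a single bond and so does C5-C9, while C9 bears the new methyl group and its hydrogen. In kind, the step is an addition of a small carbon radical to a ring carbon of a six-membered aromatic ring.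

What did the forecaster make of this? The forecaster reasoned from methyl addition to a plain benzene ring, expecting an early transition state because the new sigma bond should be much stronger than the ring stabilisation lost. Attack at C9 should put spin density on C2, the carbon carrying the conjugated side chain. The unpaired electron should then spread along the alkene towards the ester group, and part of that stabilisation should be felt at the saddle point. That would lower the barrier and make the transition state slightly earlier. The forecaster judged the acyloxy group on C5 to work in a smaller way, and it thought the methyl radical would gain little polar benefit from the ring. The forecaster concluded that the forming C9-C8 bond should be long at the saddle point, typical of an early, exothermic radical addition.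

Now we need energies, so we fix our terms. Counting starts at the separated molecules, in gas-phase electronic energy. The neural network potential OrbMol v2 produced both energies and geometries.

We set the two sides of the step against each other and write down a reaction energy of -19.0 kcal/mol, between the separated, relaxed molecules of the two sides. For the saddle point, the computation returns a barrier of 6.6 kcal/mol. The blind forecast of 6.0 kcal/mol for the barrier ended up 0.6 kcal/mol too low. The path began from a single starting conformer.

We turn to the ring bonds around C9. On one flank we find C2-C9 at 1.40 Å in the path's first minimum, then a C2-C9 distance of 1.42 Å at the saddle and a C2-C9 distance of 1.51 Å at the path's end. On the other flank, the optimised structures have C5-C9 measuring 1.37 Å at the reactant end of the path, then a C5-C9 distance of 1.40 Å at the saddle point and a C5-C9 distance of 1.49 Å at the product end.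

That leaves the new bond on our board, where we write a C9-C8 distance of 1.55 Å at the end of the path and a C9-C8 distance of 2.21 Å at the saddle. The guess of 2.30 Å for C9-C8 proved 0.09 Å too long. The potential imitates ωB97M-V/def2-TZVPD. To match DFT on steps of this kind, the energy of the separated reactants was raised by four tenths of a kcal/mol.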